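The (methoxycarbonyl)methyl member: `COC(=O)C[C-:7]([N+:9]#[C:4]C)[C:1](C)=[O:6]>>COC(=O)C[c:7]1[n:9][c:4](C)[o:6][c:1]1C`. The methyl member: `C[C:4]#[N+:9][C-:7](C)[C:1](C)=[O:6]>>C[c:4]1[n:9][c:7](C)[c:1](C)[o:6]1`. The pair shown is made of two reactions of a single class: each time, from left to right as drawn, a ring closure of a C-acyl nitrile ylide to an oxazole.

A single group on C7 separates the two structures: the (methoxycarbonyl)methyl member carries a (methoxycarbonyl)methyl group there, and the methyl member carries a methyl group. On the left-hand side of each reaction stands an open chain. C4 is triple-bonded to N9, N9 is bonded to C7, C7 is bonded to the acyl carbon C1, and C1 is double-bonded to O6. N9 carries the plus charge and C7 the minus charge. On the right-hand side of each reaction stands an oxazole, a five-membered ring of C1, C7, N9, C4 and O6 with no formal charges. The one new bond is C4-O6, which closes that ring, and no bond breaks. C1-O6 drops to a single bond, and C7-C1 rises to a double bond. C4-N9 is triple on the left and a ring bond on the right. The changed group sits directly on C7, an atom whose bond to C1 changes, on both sides of each reaction. On the right, C7 is the ring carbon between N9 and C1. In the (methoxycarbonyl)methyl member, the ester part stands one methylene carbon away from C7.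

The reaction energies compared are electronic ones, from the single level B3LYP-D3(BJ)/def2-SVP; the structures of reactants and products were optimised once, in the gas phase, and both media use them; both reaction energies are defined alike: the difference between the reactant and the product, each at its lowest located minimum, with the left-hand side subtracted; reaction energies are ranked with their signs, the more negative being the lower, and not ranked at 1.0 kcal/mol or less apart. In the gas phase the (methoxycarbonyl)methyl member shows a reaction energy of -40.0 kcal/mol, the methyl member one of -44.0 kcal/mol; the difference comes to 4.0 kcal/mol, and the lower value belongs to the methyl member. Taken in a conductor-like polarizable continuum model of acetonitrile, the reaction energy is -38.8 kcal/mol in the (methoxycarbonyl)methyl member's case and -41.6 kcal/mol in the methyl member's, so that the methyl member lies 2.8 kcal/mol lower. Run the methyl member's reaction forwards and the (methoxycarbonyl)methyl member's backwards, on paper: the energy of that exchange is the methyl member's reaction energy less the (methoxycarbonyl)methyl member's. Between the gas phase and the conductor-like model of acetonitrile the shifts in reaction energy are +1.2 kcal/mol for the (methoxycarbonyl)methyl member, +2.4 kcal/mol for the methyl member; with its sign, the difference is -4.0 kcal/mol before and -2.8 kcal/mol after the change, 1.2 kcal/mol apart. In this class, where 40 pairs of 41 reactions are counted, the median sizes are 1.2 kcal/mol for the shift of a reaction energy and 0.6 kcal/mol for the change of a difference; in eight pairs out of ten the change stays at 0.8 kcal/mol or less; for the 29 pairs that can be ranked in the gas phase, the ranking in the conductor-like model of acetonitrile is the same in 26, reversed in none and too close to call in 3; this pair was itself counted for the class. On a further pair from this class, no correction is applied: the difference in the gas phase is taken over in the conductor-like model of acetonitrile, and eight times out of ten that misses by 0.8 kcal/mol or less; in 26 of the 29 ranked pairs the lower member stays the same; single reaction energies are shifted at least twice as much, 1.2 kcal/mol against 0.6 kcal/mol in the median; what is measured is the change of medium, not the error of the continuum model. In this pair the difference changes by 1.2 kcal/mol, outside the rule's 0.8 kcal/mol; in the gas phase as in the conductor-like model of acetonitrile, the lower reaction energy belongs to the methyl member.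

How often such an estimate holds was counted on some computed cases of the class; for further cases it may hold less often.

On the same geometries the more reliable ωB97M-V/def2-TZVP gives gas-phase reaction energies of -48.8 kcal/mol for the (methoxycarbonyl)methyl member and -52.3 kcal/mol for the methyl member.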